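The reaction as drawn is `Br[C:1]([CH:3]=[CH2:7])=[CH2:8].CC[CH:2]=[O:5]>>CC[C@H:2]1[CH2:8][C:1](Br)=[CH:3][CH2:7][O:5]1`. As drawn, from left to right, this step is a hetero-Diels-Alder reaction of a diene with a heterodienophile.

Two bonds have to be made, C8-C2 and C7-O5, and no bond breaks outright. Of the bonds already there, C3-C7 drops to a single bond, C8-C1 drops to a single bond and C2-O5 drops to a single bond, while C1-C3 rises to a double bond.

The diene `[CH2:7]=[CH:3][C:1](=[CH2:8])Br` is a chain of four carbons. C8 and C7 are its two methylene ends, and C1 and C3 are its inner carbons. C8 is double-bonded to C1, C7 is double-bonded to C3, and a single bond joins C1 to C3. The bromine stands on C1, and C3 bears a hydrogen.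

The partner `CC[CH:2]=[O:5]` is propanal. Its carbonyl carbon C2 carries an ethyl group and a hydrogen, and O5 is the carbonyl oxygen, with nothing else on it. The carbon end of the aldehyde meets C8, the methylene end next to the bromine-bearing carbon. The oxygen end meets C7, the methylene end next to C3. At the saddle point the reacting atoms form a ring of six atoms, and its shape is endo.

What is new in the product `CC[C@H:2]1[CH2:8][C:1](Br)=[CH:3][CH2:7][O:5]1` is a six-membered ring of five carbons and one oxygen. Its double bond lies between C1 and C3, with the bromine on C1, and C2 is a stereocentre bearing the ethyl group, a hydrogen, C8 and O5.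

Both barriers are electronic energies in the gas phase, counted from the separated molecules, on geometries from B3LYP-D3(BJ)/def2-SVP. From B3LYP-D3(BJ)/def2-SVP to ωB97M-V/def2-TZVP this step's barrier goes from 20.0 kcal/mol to 25.4 kcal/mol: by +5.4 kcal/mol. The 638 steps of its class computed alike show +5.2 kcal/mol in the median for that change, eight of ten between +1.3 kcal/mol and +9.4 kcal/mol: this step lies inside that span. What to allow for on a next step of this class computed alike: 4.2 kcal/mol around the barrier at B3LYP-D3(BJ)/def2-SVP with the class's median added, as in eight of ten or more of these steps. Tried on this step: 25.2 kcal/mol expected, 25.4 kcal/mol found at ωB97M-V/def2-TZVP: off by 0.2 kcal/mol, inside the allowance.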